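What would you think on seeing these two molecules side by side? The forecaster thought of a ring closure in which both new bonds are made in the same event. Let us fix the names before we go on: partner A is `C=CC[N+:4](=[CH2:2])[O-:5]`, which bears C2, N4 and O5, and partner B is `C[C:3]#[C:1]OC`, which bears C1 and C3. As drawn, C2 is the methylene end of partner A and O5 is the oxygen on N4. In partner B, C1 bears the methoxy group and C3 bears the methyl group. C2-C1 forms and O5-C3 forms, and the product `C=CCN1CC(OC)=C(C)O1` has a ring of five atoms.

How did the reasoning run from there? The forecaster reasoned that the methoxy group would push electron density onto C3 and leave C1 as the electrophilic end. It reasoned that C2 should be the electrophilic site of partner A and O5 the nucleophilic one. The forecaster concluded that the pairing asked for would be the mismatched one, so that charge transfer at the saddle point should be weak. The barrier was therefore expected to lie above that of a matched addition. The allyl group was thought to be a spectator.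

What about the geometry? The forecaster argued that the mismatch would touch both new bonds, so that the two lengths should differ only slightly. It expected C2-C1 to be the shorter of the two. The forecaster pictured both new bonds as still long and the triple bond as only a little bent, and it judged that the transition state would be central.

Now you can turn to the computed structure, and the lengths come before anything else. The saddle point has a C2-C1 distance of 2.14 Å at the transition state. On this carbon-carbon contact, the forecast of 2.20 Å for C2-C1 is 0.06 Å longer than the calculated value and counts as a hit. The other contact of the ring appears as an O5-C3 distance of 2.30 Å. The forecast of 2.35 Å for O5-C3 is 0.05 Å longer than the calculated value and counts as a hit.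

How high is the climb? A word on conventions is needed here: unless something else is named, an energy here is an electronic energy at ωB97M-V/def2-TZVP on geometries from B3LYP-D3(BJ)/def2-SVP in the gas phase, and a barrier is counted from the complex of the two partners. The calculation finds an 18.2 kcal/mol barrier in electronic energy above the complex of the two partners at ωB97M-V/def2-TZVP//B3LYP-D3(BJ)/def2-SVP in the gas phase. Concerning that height, the blind forecast of 21.0 kcal/mol for the barrier in electronic energy above the complex of the two partners at ωB97M-V/def2-TZVP//B3LYP-D3(BJ)/def2-SVP in the gas phase lies 2.8 kcal/mol over the calculated value. Beyond the saddle point the ring closure comes with a reaction energy of -49.6 kcal/mol in electronic energy between the minima at the two ends of the path at ωB97M-V/def2-TZVP//B3LYP-D3(BJ)/def2-SVP in the gas phase.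

How far along is the bonding at the saddle point? You need one more convention for that: bond orders are Wiberg bond orders in the IAO basis and charges are IAO charges, at B3LYP-D3(BJ)/def2-SVP. In these terms C2-C1 has covered 33% of the way to its product bond order at the transition state, and O5-C3 has covered 24% of the way to its product bond order. Over the pair, the two forming bonds have made 29% of their change in bond order on average. As for where the saddle point lies on the path, the blind forecast that the transition state would be central does not hold: the saddle point is early.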